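Let us put on the board what the forecaster could see and what it could not. It saw the two drawn structures, the list of bonds that change, the level and the medium. It saw no energy, no length, no bond order. The reactant is `CC(C)(C)O[C@@H:1](C)/[CH:7]=[CH:2]\[CH:4]=[CH2:9]` and the product is `CC(C)(C)O/[C:1](C)=[CH:7]/[CH:2]=[CH:4]\[CH3:9]`.

We read the drawing ourselves. C1 carries a methyl group, the tert-butoxy oxygen, the hydrogen H1 and the chain carbon C7. From C7 the chain runs through C2 and C4 to the terminal methylene carbon C9. In the step H1-C1 breaks and H1-C9 forms. The double bonds move along with the hydrogen. C1-C7 rises to a double bond and C2-C4 rises to a double bond. C7-C2 drops to a single bond and C4-C9 drops to a single bond. In the product the oxygen stands on a carbon of a double bond, and C9 has become a methyl carbon.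

Now the forecast. The forecaster pictured the hydrogen passing from one end of the carbon chain to the other in a closed array of the five carbons and H1. It reasoned that the cis double bond would let C1 and C9 come near each other at no extra cost. The forecaster argued that the bond to H1 at C1 should be a weak one, since C1 bears three other substituents and one of them is oxygen. It expected the oxygen lone pair to help C1, the carbon that the hydrogen leaves, at the saddle point. The forecaster thought that the unsubstituted parent would set the scale for the barrier, and it expected the oxygen to bring the value down from there. On the geometry, the forecaster reasoned that the hydrogen should stand roughly midway between the two carbons. It expected an energy release and a weaker breaking bond to leave H1 a little closer to C1 than to C9. The forecaster judged that this difference would leave the transition state central.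

We turn to the computed saddle point, and we begin with the hydrogen. The optimised structure has a single imaginary frequency of 1592i cm-1. At the start we have H1-C1 measuring 1.10 Å at the reactant end of the path. At the top of the path we find H1-C1 measuring 1.42 Å at the transition state. On this breaking bond, the forecast of 1.38 Å for H1-C1 came out 0.04 Å too short, which counts as a hit. The other contact of the hydrogen comes next, with H1-C9 measuring 1.43 Å. The forecast of 1.46 Å for H1-C9 came out 0.03 Å too long, which counts as a hit.

How far have the two bonds come, counted in bond order? A word on the convention: bond orders are Wiberg bond orders in the IAO basis and charges are IAO charges, at B3LYP-D3(BJ)/def2-SVP. The hydrogen keeps an H1-C1 bond order of 0.45 at the transition state and has an H1-C9 bond order of 0.46. Along the carbon chain we read a C1-C7 bond order of 1.26, a C7-C2 bond order of 1.49 and a C2-C4 bond order of 1.43. The terminal link shows a C4-C9 bond order of 1.39. In terms of progress, on average the two forming and breaking bonds stand at 50% of their change in bond order. As to where the saddle point lies along the way, the blind forecast that the transition state would be central holds: this is a central transition state.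

What remains is the height. For the energies on this board, the level is ωB97M-V/def2-TZVP//B3LYP-D3(BJ)/def2-SVP in the gas phase and the energies are given in electronic energy, unless something else is named; a barrier is counted from the reactant at its lowest located minimum. The two sides of the reaction are linked by a reaction energy in electronic energy between the separate, relaxed molecules of the two sides at ωB97M-V/def2-TZVP//B3LYP-D3(BJ)/def2-SVP in the gas phase that comes to -4.5 kcal/mol. The climb to the saddle point comes out as a 37.6 kcal/mol barrier in electronic energy above the reactant at its lowest located minimum at ωB97M-V/def2-TZVP//B3LYP-D3(BJ)/def2-SVP in the gas phase. For that number, the blind forecast of 31.0 kcal/mol for the barrier in electronic energy above the reactant at its lowest located minimum at ωB97M-V/def2-TZVP//B3LYP-D3(BJ)/def2-SVP in the gas phase came out 6.6 kcal/mol too low.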